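The forecaster pictured the step as a shift of the carbamoyl group from nitrogen to carbon over a three-atom unit. The drawn structures show the following. In the reactant `C[N:8]([C:9](N)=O)[C:4](C)=[CH2:3]`, N8 bears a methyl group, the carbamoyl carbon C9 and the vinylic carbon C4. C4 carries a methyl group of its own and is doubly bonded to the terminal methylene carbon C3. In the product `C/[N:8]=[C:4](\C)[CH2:3][C:9](N)=O`, C9 is bonded to C3. Between the two pictures C9-N8 breaks and C3-C9 forms. C3-C4 drops to a single bond, and C4-N8 rises to a double bond. The four reacting atoms C3, C4, N8 and C9 form a ring of four atoms at the transition state.

The forecaster reasoned that all four atoms would be engaged at once in this small ring. It reasoned that a shift of this kind would be unfavourable in its orbitals and in its ring size, so the barrier should be high. The forecaster argued that the sharing of the N8 lone pair with the carbonyl group would have to be given up, and that this lone pair would have to be redirected toward the new imine. In the forecaster's view C3 would act as the nucleophilic end of the enamine and would attack C9 as the electrophilic carbon. The amino group on C9 was expected to support the positive character arising there. The forecaster judged that exchanging the bond from urea nitrogen to carbonyl carbon for a carbon-carbon bond and an imine should release some energy. From such a balance it inferred that the transition state should be central. The forming bond was expected to be long there, and the breaking bond was expected to be stretched but not broken.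

The geometry of the saddle point comes next. The calculation gives lengths of 1.57 Å for C9-N8 and 2.05 Å for C3-C9 at the transition state. For the electronic description of the same picture, charges are IAO charges and bond orders are Wiberg bond orders in the IAO basis, at B3LYP-D3(BJ)/def2-SVP on the data set's geometries. The calculation assigns a C9-N8 bond order of 0.73 at the transition state and a C3-C9 bond order of 0.46. The two bonds of the three-atom unit show a C3-C4 bond order of 1.17 and a C4-N8 bond order of 1.59. On how far each changing bond has come: C9-N8 has made 35% of its change in bond order, and C3-C9 has made 47% of its change in bond order. In the mean, on average the two forming and breaking bonds stand at 41% of their change in bond order. The charges found by the calculation are 0.47 e on C9, -0.49 e on C3 and -0.09 e on N8.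

The energies need a convention: unless something else is named, an energy here is an electronic energy at B3LYP-D3/TZVP in the gas phase, and a barrier is counted from the reactant as the data set optimised it on its own. The saddle point and the energies, at B3LYP-D3/TZVP, come from the RGD1 data set, which assigned the saddle point to this reaction with a trained classifier and reports no path followed from it at a DFT level; ours, on the data set's geometries, are the bond orders and charges, at B3LYP-D3(BJ)/def2-SVP. The data set lists this step in the opposite direction: the side told here as the reactant is the one that it lists as the product, and the barrier told here is counted from the data set's own energies of the saddle point and of that side. For the height of the saddle point the calculation gives a barrier of 54.8 kcal/mol in electronic energy at B3LYP-D3/TZVP in the gas phase (above the reactant as the data set optimised it on its own). For the balance of the two sides it gives a reaction energy of -2.0 kcal/mol in electronic energy at B3LYP-D3/TZVP in the gas phase (between the molecules of the two sides, each as the data set optimised it on its own). For the back reaction it gives a 56.8 kcal/mol reverse barrier in electronic energy at B3LYP-D3/TZVP in the gas phase (above the product as the data set optimised it on its own).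

The verdicts are taken item by item. On the position of the saddle point: the blind forecast that the transition state would be central holds: this is a central transition state. On the breaking bond: the blind forecast of 1.95 Å for C9-N8 at the transition state came out 0.38 Å too long. On the forming bond: the forecast of 2.15 Å for C3-C9 came out 0.10 Å too long, which counts as a hit. On the barrier: the blind forecast of 38.0 kcal/mol for the barrier in electronic energy at B3LYP-D3/TZVP in the gas phase (above the reactant as the data set optimised it on its own) came out 16.8 kcal/mol too low.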